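Given `[H]/N=[CH:1]\[C:9](=C)/[CH:2]=[C:3](/N)[OH:6]>>[H]/N=[CH:1]\[CH:2]([CH:9]=C)[C:3](N)=[O:6]`, the forecaster pictured a skeletal rearrangement in one concerted move. In the drawn reactant, C9 carries a terminal methylene and is bonded to C1, which bears the imine nitrogen, and to C2, which is double-bonded to C3. C3 holds an amino group and the hydroxyl oxygen O6 with its H6. On the way to the product, C9-H6 and C2-C1 form, while O6-H6 and C9-C1 break. C3-O6 rises to a double bond and C3-C2 drops to a single bond. The reacting atoms form a ring of six atoms at the transition state.

The forecaster reasoned that a carbon migration coupled to a hydrogen shift would need a partly bonded carbon bridging C9 and C2. Such a geometry should cost more than a simple proton transfer and less than a homolytic fragmentation. The migrating carbon should stand roughly midway between its origin and its destination. The proton transfer was thought to be somewhat further along because the oxygen-hydrogen bond would stretch easily and the developing carbonyl would stabilise the motion. With both events partly advanced, the transition state should lie centrally between reactant and product.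

Now the energies. Energies are given in electronic energy at ωB97M-V/def2-TZVP//B3LYP-D3(BJ)/def2-SVP in the gas phase, unless something else is named, and a barrier is counted from the minimum at the reactant end of the path. The calculation sets product against reactant with a -16.1 kcal/mol reaction energy in electronic energy between the minima at the two ends of the path at ωB97M-V/def2-TZVP//B3LYP-D3(BJ)/def2-SVP in the gas phase. The climb between them comes out as a barrier in electronic energy above the minimum at the reactant end of the path at ωB97M-V/def2-TZVP//B3LYP-D3(BJ)/def2-SVP in the gas phase that comes to 93.0 kcal/mol. The blind forecast of 45.0 kcal/mol for the barrier in electronic energy above the minimum at the reactant end of the path at ωB97M-V/def2-TZVP//B3LYP-D3(BJ)/def2-SVP in the gas phase came out 48.0 kcal/mol too low.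

The geometry of the top of that climb comes next, beginning with the two forming bonds. The optimised structure has a C2-C1 distance of 1.65 Å at the transition state, beside a C2-C1 distance of 1.51 Å at the product end of the path. The blind forecast of 2.10 Å for C2-C1 at the transition state came out 0.45 Å too long. For the bond that H6 makes to C9, the computed structure has a C9-H6 distance of 1.87 Å, beside a C9-H6 distance of 1.09 Å at the product end of the path. The blind forecast of 1.40 Å for C9-H6 at the transition state came out 0.47 Å too short. The two bonds that break start out with an O6-H6 distance of 0.98 Å at the reactant end of the path and a C9-C1 distance of 1.50 Å. At the transition state this pair shows an O6-H6 distance of 1.03 Å at the transition state and a C9-C1 distance of 1.74 Å.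

The same structure has a single imaginary frequency of 878i cm-1. Turning to that motion, C9-H6 makes up 59% of the stretching of the four forming and breaking bonds in the imaginary mode, and C9-C1 makes up 24% of the stretching of the four forming and breaking bonds in the imaginary mode.

The remaining question is how far each bond has come. By bond order is meant the Wiberg bond order in the IAO basis, by charge the IAO charge, at B3LYP-D3(BJ)/def2-SVP. Of the forming pair, the bond order of C2-C1 at the transition state, 0.66, is larger than that of C9-H6, 0.15. Of the breaking pair, the bond order of C9-C1 at the transition state, 0.56, is smaller than that of O6-H6, 0.68. The atom that receives H6 carries a charge of 0.00 e on C9 at the reactant end of the path, and then a charge of -0.23 e on C9 at the transition state. In terms of progress, C2-C1 stands at 66% of its change in bond order, and C9-C1 stands at 45% of its change in bond order. For the two bonds to H6, C9-H6 stands at 16% of its change in bond order, and O6-H6 stands at 16% of its change in bond order. The forecaster's guess that the proton transfer would be further along than the carbon migration does not hold. Along the path the bonds change in one stage, and along the path C9-H6 lags behind C2-C1. On average the four forming and breaking bonds stand at 36% of their change in bond order at the transition state. The blind forecast that the transition state would be central does not hold: the saddle point is early.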